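`Fc1cccc(/[CH:1]=[S+:2]/[O-:7])c1.CS[CH:3]=[CH2:8]>>CS[C@H:3]1[C@@H:1](c2cccc(F)c2)[S:2][O:7][CH2:8]1`

`Fc1c(F)c(F)c(/[CH:1]=[S+:2]/[O-:7])c(F)c1F.CS[CH:3]=[CH2:8]>>CS[C@H:3]1[C@@H:1](c2c(F)c(F)c(F)c(F)c2F)[S:2][O:7][CH2:8]1`

The two reactions shown share their class: either one, taken from left to right as drawn, is a 1,3-dipolar cycloaddition of a sulfine (a thiocarbonyl oxide) to an alkene.

Same in both reactions: the alkene partner is one and the same molecule, with a methylthio group on C3 and a plain methylene end at C8, and it stands on the left-hand side beside a sulfine. In that sulfine, C1 is double-bonded to S2, S2 carries a formal plus charge, and O7, bonded to S2, carries a formal minus charge. On the right-hand side, the 3-fluorophenyl member and the pentafluorophenyl member each have a single molecule: a five-membered ring running C1, S2, O7, C8, C3 and back to C1, so one sulfur, one oxygen and three carbons.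

Note for both: two bonds are new on the right-hand side. C1-C3 forms, and O7-C8 forms. C1-S2 drops to a single bond, and C3-C8 drops to a single bond. S2 and O7 carry no formal charge in the ring.

The one group that differs is the aryl ring on C1. The 3-fluorophenyl member has one fluorine on that ring, at its meta position; the pentafluorophenyl member has fluorine on all five free ring positions. On both sides of each reaction, the ring is bonded directly to C1, an atom whose bonds change, and its fluorines stand further off.

The four reaction energies are electronic energies, computed for the gas phase; lower means more negative or less positive, and a lower member is named only where the two differ by more than 1.0 kcal/mol; at neither level is a structure relaxed again: reactants and products stand as optimised at B3LYP-D3(BJ)/def2-SVP; both reaction energies are defined alike: the difference between the separate, relaxed molecules of the two sides, with the left-hand side subtracted.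

At B3LYP/def2-SVP the 3-fluorophenyl member shows a reaction energy of -28.9 kcal/mol, the pentafluorophenyl member one of -28.1 kcal/mol; with a difference of 0.8 kcal/mol no lower member is named.

Taken at B3LYP-D3(BJ)/def2-SVP, the reaction energy is -39.7 kcal/mol in the 3-fluorophenyl member's case and -37.6 kcal/mol in the pentafluorophenyl member's: a difference of 2.1 kcal/mol, and the 3-fluorophenyl member lies lower.

The pentafluorophenyl member's reaction energy less the 3-fluorophenyl member's equals the energy of an exchange on paper, in which the pentafluorophenyl member's reaction runs forwards and the 3-fluorophenyl member's backwards.

As the level changes, the 3-fluorophenyl member's reaction energy shifts by -10.8 kcal/mol, the pentafluorophenyl member's by -9.5 kcal/mol: the difference goes from +0.8 kcal/mol to +2.1 kcal/mol, a change of 1.3 kcal/mol.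

For 480 counted pairs from 376 reactions of the class, by size, reaction energies shift by 9.4 kcal/mol in the median and differences change by 0.5 kcal/mol; eight in ten differences change by no more than 1.2 kcal/mol; for the 372 pairs that can be ranked at B3LYP/def2-SVP, the ranking at B3LYP-D3(BJ)/def2-SVP is the same in 347, reversed in none and too close to call in 25; this pair is one of the pairs counted for the class.

In the case of one more pair from this class, carry the difference at B3LYP/def2-SVP over unchanged; eight times out of ten the difference at B3LYP-D3(BJ)/def2-SVP lies within 1.2 kcal/mol of that; of the 372 ranked pairs the ranking survives in 347; for a single reaction energy the median shift is 9.4 kcal/mol: at least twice a difference's 0.5 kcal/mol; the counts compare one setting with the other and give no verdict on either level.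

Carried over unchanged, this pair's difference would be off by 1.3 kcal/mol, outside the 1.2 kcal/mol allowed; the call is too close at B3LYP/def2-SVP; at B3LYP-D3(BJ)/def2-SVP the lower reaction energy belongs to the 3-fluorophenyl member.

How often such an estimate holds was counted on some computed cases of the class; for further cases it may hold less often.

Oxidised sulfur needs a larger basis than def2-SVP. With the geometries unchanged, a better level, ωB97M-V/def2-TZVP, gives reaction energies of -33.7 kcal/mol for the 3-fluorophenyl member and -31.1 kcal/mol for the pentafluorophenyl member.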